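I start with the drawing. The trimethylsilyl reaction is `O=[C:8]=[C:1](Cl)Cl.CC(C)([Si](C)(C)C)[C:3]#[CH:9]>>CC(C)([Si](C)(C)C)[C:3]1=[CH:9][C:8](=O)[C:1]1(Cl)Cl`. The partner in the other member is `C#CC(C)(C)c1ccoc1`, and the ketene `O=C=C(Cl)Cl` stays the same in both.

What sits where? On the ketene, C1 carries two chlorines and C8 carries the oxygen. On the alkyne, C9 carries a hydrogen and C3 carries a carbon with two methyl groups. That carbon also holds the group I am changing: trimethylsilyl in one member, 3-furyl in the other. The change is therefore on no reacting atom. It stands on the neighbour of C3, an atom that forms no new bond.

Now the bonds. Two bonds form, C1-C3 and C8-C9. C1-C8 drops to a single bond, and C3-C9 drops from a triple to a double bond. The product holds a four-membered ring.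

I write down what is open. What does the swap do to the barrier? How far has each new bond come at each transition state? Where do the charges differ? Where does each reaction end?

The barrier comes first, and I need its terms. What follows is electronic energy at ωB97M-V/def2-TZVP on geometries from B3LYP-D3(BJ)/def2-SVP in the gas phase, with each barrier counted from the separated molecules, wherever nothing else is named. On the barrier itself, from the trimethylsilyl member to the 3-furyl member the barrier in electronic energy above the separated molecules at ωB97M-V/def2-TZVP//B3LYP-D3(BJ)/def2-SVP in the gas phase goes up by 4.9 kcal/mol, from 8.9 kcal/mol to 13.8 kcal/mol. A second pair of numbers stands beside that one: the barrier in electronic energy above the separated molecules at B3LYP-D3(BJ)/def2-SVP in the gas phase for the 3-furyl member, 6.3 kcal/mol, is higher than that for the trimethylsilyl member, 3.5 kcal/mol.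

I move on to the transition states. The bond orders are of Wiberg's kind, in the IAO basis and the charges are IAO charges, at B3LYP-D3(BJ)/def2-SVP. The transition state is early in both members.

The changed group stands beside C3. The bond to ask about now is C1-C3, and I look at the carbonyl carbon C8 with it. The two members are about the same in the share of its change in bond order that C1-C3 has made and the charge on C8, all at the transition state.

I turn to C8-C9, the bond at the hydrogen-bearing end. How far has it come? The share of its change in bond order that C8-C9 has made at the transition state of the 3-furyl member, 49%, is larger than that at the transition state of the trimethylsilyl member, 38%. Which of the two new bonds has come further within each member? At the transition state of the trimethylsilyl member, C8-C9 is further along than C1-C3. Likewise, at the transition state of the 3-furyl member, C8-C9 is further along than C1-C3.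

Charges next, beginning with the carbon that holds the chlorines. The charge on C1 at the transition state of the 3-furyl member, -0.21 e, is more positive than that at the transition state of the trimethylsilyl member, -0.24 e. What do the two alkyne carbons carry? The trimethylsilyl member shows -0.20 e on C9 at the transition state of the trimethylsilyl member and 0.10 e on C3. The 3-furyl member shows -0.18 e on C9 at the transition state of the 3-furyl member and 0.12 e on C3.

That leaves the end of the step. The reaction energy in electronic energy between the separate, relaxed molecules of the two sides at ωB97M-V/def2-TZVP//B3LYP-D3(BJ)/def2-SVP in the gas phase for the trimethylsilyl member, -57.5 kcal/mol, and that for the 3-furyl member, -57.6 kcal/mol, are about the same.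

I have the two barriers and the two transition states side by side. Does the barrier go along with the share of change made by C8-C9 here?

In this pair the lower barrier in electronic energy above the separated molecules at ωB97M-V/def2-TZVP//B3LYP-D3(BJ)/def2-SVP in the gas phase goes with the smaller share of its change in bond order that C8-C9 has made at the transition state.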